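For the step `CC(=O)O[C:2]([CH:8]=[CH2:5])=[CH2:3].c1coc(C[CH:4]=[O:6])c1>>CC(=O)O[C:2]1=[CH:8][CH2:5][O:6][C@H:4](Cc2ccco2)[CH2:3]1`, how high is the barrier, and how far does that number differ from one level of theory to another?

Two bonds have to be made, C3-C4 and C5-O6. C3-C4 joins the methylene end C3 of the diene to the carbonyl carbon C4, and C5-O6 joins the other methylene end C5 to the carbonyl oxygen O6. C4-O6 drops to a single bond, C3-C2 drops to a single bond, C8-C5 drops to a single bond, and C2-C8 rises to a double bond. In the product, C2, C8, C5, O6, C4 and C3 make a ring of six atoms, with the acetoxy group on C2 and the furan-bearing methylene on C4. As drawn, from left to right, this step is a hetero-Diels-Alder reaction of a diene with a heterodienophile.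

The saddle point and the minima on both sides were optimised at B3LYP-D3(BJ)/def2-SVP in the gas phase, and every other level is a single point on those geometries. At the saddle point the reacting atoms form a ring of six atoms, and the shape is exo. What does each level give for the barrier? What does each give for the reaction energy? And how far does each barrier stand from the one at the geometry's own level?

Unless something else is named, an energy here is an electronic energy at B3LYP-D3(BJ)/def2-SVP in the gas phase and a barrier is counted from the separated molecules. The barrier comes first. With the saddle point and the minima on both sides kept as optimised at B3LYP-D3(BJ)/def2-SVP, the barrier in electronic energy above the separated molecules in the gas phase comes to 17.3 kcal/mol at B3LYP-D3(BJ)/def2-SVP, 25.5 kcal/mol at B3LYP/6-31G(d), 26.9 kcal/mol at B3LYP/def2-SVP, 19.3 kcal/mol at M06-2X/6-31G(d), 23.0 kcal/mol at M06-2X/def2-TZVP and 22.2 kcal/mol at ωB97X-D/6-311+G(d,p).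

Now the product side of the step. The calculation puts the step at a reaction energy of -29.2 kcal/mol between the separate, relaxed molecules of the two sides, in electronic energy at B3LYP-D3(BJ)/def2-SVP in the gas phase. Beside it stands a reaction energy of -23.4 kcal/mol between the separate, relaxed molecules of the two sides, in electronic energy at B3LYP/6-31G(d)//B3LYP-D3(BJ)/def2-SVP in the gas phase. Next comes a reaction energy of -22.5 kcal/mol between the separate, relaxed molecules of the two sides, in electronic energy at B3LYP/def2-SVP//B3LYP-D3(BJ)/def2-SVP in the gas phase. The next pair is a reaction energy of -36.0 kcal/mol between the separate, relaxed molecules of the two sides, in electronic energy at M06-2X/6-31G(d)//B3LYP-D3(BJ)/def2-SVP in the gas phase and a reaction energy of -30.9 kcal/mol between the separate, relaxed molecules of the two sides, in electronic energy at M06-2X/def2-TZVP//B3LYP-D3(BJ)/def2-SVP in the gas phase. The remaining entry is a reaction energy of -31.0 kcal/mol between the separate, relaxed molecules of the two sides, in electronic energy at ωB97X-D/6-311+G(d,p)//B3LYP-D3(BJ)/def2-SVP in the gas phase.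

That leaves the shifts of the barrier, each counted against the geometry's own level. To start with, going from B3LYP-D3(BJ)/def2-SVP to B3LYP/6-31G(d)//B3LYP-D3(BJ)/def2-SVP, in electronic energy in the gas phase, raises the barrier, counted from the separated molecules, by 8.2 kcal/mol. Then, going from B3LYP-D3(BJ)/def2-SVP to M06-2X/6-31G(d)//B3LYP-D3(BJ)/def2-SVP, in electronic energy in the gas phase, raises the barrier, counted from the separated molecules, by 2.0 kcal/mol. A second basis set comes in next: going from B3LYP-D3(BJ)/def2-SVP to M06-2X/def2-TZVP//B3LYP-D3(BJ)/def2-SVP, in electronic energy in the gas phase, raises the barrier, counted from the separated molecules, by 5.7 kcal/mol. That leaves one level, and going from B3LYP-D3(BJ)/def2-SVP to ωB97X-D/6-311+G(d,p)//B3LYP-D3(BJ)/def2-SVP, in electronic energy in the gas phase, raises the barrier, counted from the separated molecules, by 4.9 kcal/mol. The dispersion term has a shift of its own: at B3LYP-D3(BJ)/def2-SVP, in electronic energy, the D3(BJ) dispersion term lowers the barrier, counted from the separated molecules, by 9.6 kcal/mol.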